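Which bonds have to be made and broken in `C[Se@:6](=[O:5])[CH2:1][CH:7]1CCCC1>>C[Se:6][OH:5].C1CC[C:7](=[CH2:1])C1`, and what barrier does the calculation give for this step? As drawn, from left to right, this step is a selenoxide syn elimination. The bond to be made is H7-O5, and the two bonds to be broken are H7-C7 and C1-Se6. Alongside these, C7-C1 rises to a double bond and Se6-O5 drops to a single bond. The reactant `C[Se@:6](=[O:5])[CH2:1][CH:7]1CCCC1` carries three groups on selenium: Se6 bears a methyl group, the oxygen O5 through a double bond as drawn, and the methylene carbon C1. Its configuration at Se6 is drawn as defined. C1 holds two hydrogens and links Se6 to C7. C7 is a carbon of a saturated five-membered ring, and it bears its two ring neighbours, C1 and the hydrogen H7. The remaining ring carbons carry no label and keep their bonds. H7 therefore stands on the carbon next to the one that holds selenium, and O5 stands on selenium itself. At the saddle point the reacting atoms Se6, O5, H7, C7 and C1 form a ring of five atoms. Two molecules come out of the step. One, `C[Se]O`, is a selenenic acid, whose selenium bears the methyl group and a hydroxyl group; the other, `C=C1CCCC1`, is methylenecyclopentane, whose ring now bears a terminal methylene group. Barriers from the reactant at its lowest located minimum, in electronic energy, in the gas phase, on geometries optimised at B3LYP-D3(BJ)/def2-SVP. 18.8 kcal/mol at B3LYP-D3(BJ)/def2-SVP, 21.4 kcal/mol at B3LYP-D3(BJ)/def2-TZVP: this step's barrier moves by +2.6 kcal/mol between the two. Eight of ten of the 57 steps of its class computed alike show a move between +1.7 kcal/mol and +3.2 kcal/mol, with a median of +2.6 kcal/mol: this step lies inside that span. A next step of this class computed alike: its barrier at B3LYP-D3(BJ)/def2-SVP plus the class's median, give or take 0.9 kcal/mol, is what to expect at B3LYP-D3(BJ)/def2-TZVP: it held in eight of ten or more of these steps. For this step the sum is 21.4 kcal/mol and the barrier at B3LYP-D3(BJ)/def2-TZVP 21.4 kcal/mol: 0.0 kcal/mol apart, within the allowance; taken as it is, the barrier at B3LYP-D3(BJ)/def2-SVP misses that at B3LYP-D3(BJ)/def2-TZVP by 2.6 kcal/mol; this step is itself among the 57 steps counted.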